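Look first at what sits on the reacting atoms. In `COC(=O)[CH:3]=[N+:7]=[N-:5]` the carbon C3 carries one hydrogen and a methyl ester group, and it is joined through N7 to the terminal nitrogen N5. In `CC[C:6](C)=[CH2:1]` the carbon C6 carries a methyl and an ethyl group, while C1 is a plain methylene end. Which bonds must appear? C3-C6 forms and N5-C1 forms, and you arrive at `CC[C@@:6]1(C)[C@H:3](C(=O)OC)[N:7]=[N:5][CH2:1]1`. The reacting atoms make a ring of five atoms at the transition state, with the ester carbonyl group s-trans to the C3-N7 double bond.

What would you say about the energies with only these drawings in hand? A forecaster who saw no number reasoned that both new bonds form in one transition state. It reasoned that C3 is the nucleophilic end of the diazo unit, and that the alkene is made electron-rich by its two alkyl groups. The forecaster thought that the methyl and ethyl groups on C6 would stand in the way of the approaching ester-bearing carbon, so the barrier should be raised somewhat against that of a simpler terminal alkene. For the reaction energy the forecaster argued that two pi bonds would be traded for two sigma bonds, so that a strongly energy-releasing step should result.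

Now you need an energy, and with it a convention: what follows is electronic energy at ωB97M-V/def2-TZVP on geometries from B3LYP-D3(BJ)/def2-SVP in the gas phase wherever nothing else is named, with each barrier counted from the separated molecules. For this saddle point the calculation finds a 21.7 kcal/mol barrier in electronic energy above the separated molecules at ωB97M-V/def2-TZVP//B3LYP-D3(BJ)/def2-SVP in the gas phase. On the height of the climb, the blind forecast of 18.0 kcal/mol for the barrier in electronic energy above the separated molecules at ωB97M-V/def2-TZVP//B3LYP-D3(BJ)/def2-SVP in the gas phase was 3.7 kcal/mol too low. Across the whole step you get a reaction energy in electronic energy between the separate, relaxed molecules of the two sides at ωB97M-V/def2-TZVP//B3LYP-D3(BJ)/def2-SVP in the gas phase that comes to -30.5 kcal/mol. The blind forecast of -31.0 kcal/mol for the reaction energy in electronic energy between the separate, relaxed molecules of the two sides at ωB97M-V/def2-TZVP//B3LYP-D3(BJ)/def2-SVP in the gas phase was 0.5 kcal/mol too low, which counts as a hit.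

From where else can you count? The two partners form a complex on their way in, and starting there the same saddle point shows a 26.5 kcal/mol barrier in electronic energy above the complex of the two partners at ωB97M-V/def2-TZVP//B3LYP-D3(BJ)/def2-SVP in the gas phase. At the geometry's own level, counted from the complex of the two partners the barrier in electronic energy at B3LYP-D3(BJ)/def2-SVP in the gas phase is 6.7 kcal/mol higher than counted from the separated molecules. The depth of the complex is no sharp number here: in a double-zeta basis close partners borrow each other's basis functions, and that lowers both the complex and the transition state by a few kcal/mol against the separated molecules.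

What do other levels say on the same geometries? Set side by side, on the geometries optimised at B3LYP-D3(BJ)/def2-SVP, the saddle point's and those of the minima on both sides, the barrier in electronic energy above the separated molecules in the gas phase comes to 16.7 kcal/mol at B3LYP-D3(BJ)/def2-SVP, 24.4 kcal/mol at B3LYP/6-31G(d), 23.6 kcal/mol at M06-2X/def2-TZVP and 21.7 kcal/mol at ωB97M-V/def2-TZVP. Against the geometry's own level, going from B3LYP-D3(BJ)/def2-SVP to B3LYP/6-31G(d)//B3LYP-D3(BJ)/def2-SVP, in electronic energy in the gas phase, raises the barrier, counted from the separated molecules, by 7.7 kcal/mol. Likewise, going from B3LYP-D3(BJ)/def2-SVP to M06-2X/def2-TZVP//B3LYP-D3(BJ)/def2-SVP, in electronic energy in the gas phase, raises the barrier, counted from the separated molecules, by 6.9 kcal/mol.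

And a surrounding medium? For toluene, going from the gas phase to the SMD (solvation model based on density) continuum model of toluene at B3LYP-D3(BJ)/def2-SVP, in electronic energy, moves the barrier, counted from the separated molecules, by 0.6 kcal/mol, which counts as about the same. With the other toluene model, going from the gas phase to a conductor-like polarizable continuum model of toluene at B3LYP-D3(BJ)/def2-SVP, in electronic energy, moves the barrier, counted from the separated molecules, by 0.6 kcal/mol, which counts as about the same. For acetonitrile, going from the gas phase to the SMD (solvation model based on density) continuum model of acetonitrile at B3LYP-D3(BJ)/def2-SVP, in electronic energy, moves the barrier, counted from the separated molecules, by 0.5 kcal/mol, which counts as about the same.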